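At the reactant end of the path stands `C[C:4](=[CH2:1])[CH-:3][N+:2](c1ccoc1)=[CH2:6]`. N2 bears the formal positive charge and C3 the formal negative charge. N2 carries the furan ring, a double bond to the methylene carbon C6 and a single bond to C3. C3 has one hydrogen and a single bond to C4, and C4 carries a methyl group and a double bond to the methylene carbon C1. The atoms C6, N2, C3, C4 and C1 make up an open chain with a methylene carbon at each end. The drawn step is `C[C:4](=[CH2:1])[CH-:3][N+:2](c1ccoc1)=[CH2:6]>>C[C:4]1=[CH:3][N:2](c2ccoc2)[CH2:6][CH2:1]1`. Its right side, `CC1=CN(c2ccoc2)CC1`, has a five-membered ring with one nitrogen atom in it, and the furan ring is the same on both sides. The step drawn here, read from left to right, is a 1,5-electrocyclisation of a C-vinyl azomethine ylide.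

Read from the drawing, one bond forms, C6-C1, and it joins the two methylene carbons. N2-C6 drops to a single bond, C4-C1 drops to a single bond, and C3-C4 rises to a double bond. The formal charges on N2 and C3 are absent from the right side, where N2 has three single bonds: to the furan ring, to C3 and to C6. Read around the new ring, the atoms run N2, C3, C4, C1, C6 and back to N2. C3 keeps its hydrogen and C4 its methyl group.

By bond order is meant the Wiberg bond order in the IAO basis. Unless something else is named, an energy here is an electronic energy at B3LYP-D3(BJ)/def2-SVP in the gas phase and a barrier is counted from the minimum at the reactant end of the path. C6 and C1 are the atoms to watch along the path. At 2% of the stretch of the path in which the bonds change, the electronic energy at B3LYP-D3(BJ)/def2-SVP in the gas phase is 3.9 kcal/mol above the minimum at the reactant end of the path, with C6-C1 at 2.91 Å (bond order 0.21). The path has a single stage.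

Where does the transition state lie? The transition state comes at 37% of the stretch of the path in which the bonds change. How far has the bond change come there? Judged by how far the bond change has come at the transition state, 30% (under 40% early, over 60% late), the transition state is early; the per cent of the stretch says where it lies on the way, which is another measure. How high is this transition state? The calculation gives a 7.8 kcal/mol barrier at B3LYP-D3(BJ)/def2-SVP in the gas phase, in electronic energy, above the minimum at the reactant end of the path. Beside it stands a 7.7 kcal/mol barrier at ωB97M-V/def2-TZVP//B3LYP-D3(BJ)/def2-SVP in the gas phase, in electronic energy, above the minimum at the reactant end of the path.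

Where on the stretch does the new bond reach the midpoint of its change? C6-C1 has made half of its change by 52% of the stretch of the path in which the bonds change. The bond to look at next is again C6-C1, now between the methylene carbons of the closing ring. At 98% of the stretch of the path in which the bonds change, the electronic energy at B3LYP-D3(BJ)/def2-SVP in the gas phase is 29.0 kcal/mol below the minimum at the reactant end of the path, with C6-C1 at 1.74 Å (bond order 0.96). The path goes on beyond the point at 98% of that stretch: the energy there is still 15.8 kcal/mol above the minimum at the product end of the path. The step has a reaction energy of -44.8 kcal/mol at B3LYP-D3(BJ)/def2-SVP in the gas phase, in electronic energy, between the minima at the two ends of the path.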